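The forecaster could see the structures, the bonds that change, and what was being asked, and it could see no number from the calculation. So start where it started, with the step as drawn: `C[c:6]1[n:9][n:10][cH:7][n:2][n:11]1.FC(F)(F)[CH:4]=[CH2:1]>>C[C@:6]12[N:9]=[N:10][C@H:7]([N:2]=[N:11]1)[C@@H:4](C(F)(F)F)[CH2:1]2`.

As drawn, from left to right, this step is a Diels-Alder reaction of an azine with an alkene. Partner A is `C[c:6]1[n:9][n:10][cH:7][n:2][n:11]1`, which bears N2, C6, C7, N9, N10 and N11, and partner B is `[CH2:1]=[CH:4]C(F)(F)F`, which bears C1 and C4.

What can you read off these drawings? Partner A is a six-membered ring with four nitrogen atoms. C6 carries the methyl group, and C7 carries a hydrogen. In partner B, C4 carries the trifluoromethyl group and C1 is the methylene end. Two bonds form, C6-C1 and C7-C4, so a bicyclic product closes. C1-C4 drops to a single bond, and N9-N10 and N11-N2 rise to double bonds.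

Now put yourself in the forecaster's place. How hard should this step be? The forecaster reasoned that the ring of partner A would be electron-poor and would want an electron-rich alkene. It reasoned that the trifluoromethyl group would pull density from partner B and leave a poor donor. The forecaster judged that this mismatch should raise the barrier noticeably. It thought that the methyl group on C6 would add density to the ring, and that this would be mildly unfavorable.

And the two new bonds? The forecaster reasoned that C1 would be the carbon richest in density and the readiest to bond, but it was probably mistaken about the density, as the trifluoromethyl group tends to leave C1 the electron-poor end of the π bond. On the same premise, it reasoned that C4 would be the poorer partner, since it bears the trifluoromethyl group. It expected C6-C1 to be the shorter bond and C7-C4 to lag.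

How would the whole structure look? The forecaster judged that both new bonds would stay longer than a normal single bond and only partly made. It concluded that the transition state would be central.

Now open the calculation, and take the height of the climb to begin with. Note the convention: what follows is enthalpy at ωB97M-V/def2-TZVP on geometries from B3LYP-D3(BJ)/def2-SVP in the gas phase wherever nothing else is named, with each barrier counted from the separated molecules. The calculation gives a barrier in enthalpy above the separated molecules at ωB97M-V/def2-TZVP//B3LYP-D3(BJ)/def2-SVP in the gas phase that comes to 16.2 kcal/mol. The blind forecast of 25.0 kcal/mol for the barrier in enthalpy above the separated molecules at ωB97M-V/def2-TZVP//B3LYP-D3(BJ)/def2-SVP in the gas phase was 8.8 kcal/mol too high. For the step as a whole, you get a reaction energy of -23.0 kcal/mol in enthalpy between the separate, relaxed molecules of the two sides at ωB97M-V/def2-TZVP//B3LYP-D3(BJ)/def2-SVP in the gas phase. Across the frontier orbitals of the two molecules, you find a gap of 5.6 eV from the HOMO of partner A to the LUMO of partner B at B3LYP-D3(BJ)/def2-SVP and a gap of 5.4 eV from the HOMO of partner B to the LUMO of partner A at B3LYP-D3(BJ)/def2-SVP.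

What about the geometry? The calculation locates a structure with a single imaginary frequency of 445i cm-1. This optimised structure has C6-C1 measuring 2.15 Å at the transition state. The forecast of 2.18 Å for C6-C1 was 0.03 Å too long, which counts as a hit. The other forming bond shows C7-C4 measuring 2.15 Å. The forecast of 2.38 Å for C7-C4 was 0.23 Å too long. For scale, the path offers C6-C1 measuring 1.56 Å at the product end of the path and C7-C4 measuring 1.56 Å.

One definition before the last question: by bond order is meant the Wiberg bond order in the IAO basis, by charge the IAO charge, at B3LYP-D3(BJ)/def2-SVP. How far have the bonds come? You can read a bond order of 0.36 for C6-C1 at the transition state and a bond order of 0.36 for C7-C4. Among the nitrogen pairs there is a bond order of 1.61 for N11-N2 and a bond order of 1.60 for N9-N10. Inside partner B you see a bond order of 1.50 for C1-C4. Turning to charge, partner A has taken up 0.06 e of charge at the transition state, and partner B has given up 0.06 e of charge at the transition state. Along the path the bonds change in one stage, and along the path C7-C4 and C6-C1 change together. On average the two forming bonds stand at 38% of their change in bond order at the transition state. On the overall look of the structure, the blind forecast that the transition state would be central does not hold: this is an early transition state.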